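What sits on the reacting atoms, read straight off `CCC[C:9]1=[C:2](C)[CH2:4][O:1][C:3](=O)[CH2:7]1>>CCC[C:9]([C:2](C)=[CH2:4])=[CH2:7].O=[C:3]=[O:1]`: C9 carries a propyl group, C2 carries a methyl group, and these two carbons share the only carbon-carbon double bond of the ring.

As drawn, from left to right, this step is a retro-hetero-Diels-Alder loss of carbon dioxide from a 3,6-dihydro-2-pyranone to a diene.

Note to self, reactant first. `CCC[C:9]1=[C:2](C)[CH2:4][O:1][C:3](=O)[CH2:7]1` is a single ring of six atoms, five carbons and one oxygen. Going round: C9, C2, C4, O1, C3, C7, and back to C9. Neither C9 nor C2 bears a hydrogen. C4 and C7 are both methylene carbons with no further substituent. C4 stands between C2 and the ring oxygen O1. C7 stands between C9 and the carbonyl carbon C3. C3 also carries the carbonyl oxygen outside the ring, which has no label and no bond on my list of changes. So O1, C3 and that carbonyl oxygen make up the ester unit built into the ring.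

Two ring bonds break: C7-C3 and C4-O1. That cuts the ring into two fragments, a chain of four carbons (C7, C9, C2, C4) and a unit of three atoms around C3. No bond forms between atoms that were unbonded in the reactant, and neither product has a ring. In the chain, which is the diene `[CH2:4]=[C:2](C)[C:9](=[CH2:7])CCC`, C7-C9 rises to a double bond, C2-C4 rises to a double bond, and C9-C2 drops to a single bond. C7 and C4 are now methylene ends, with the propyl group still on C9 and the methyl group still on C2. In the other fragment, `O=[C:3]=[O:1]`, O1-C3 rises to a double bond, and C3 now bears two doubly bonded oxygens.

Both barriers count from the reactant at its lowest located minimum, at B3LYP-D3(BJ)/def2-SVP, with geometries and harmonic frequencies of that level, as an ideal gas at 298.15 K and 1 atm; in this class one molecule passes through the saddle point.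

A Gibbs free energy of activation adds to the electronic barrier the changes in zero-point energy, thermal enthalpy and, times minus the temperature, entropy.

The barrier goes from 38.6 kcal/mol in electronic energy to 36.8 kcal/mol in free energy: by -1.8 kcal/mol.

In the 491 reactions counted for this class the median correction is -2.2 kcal/mol, four in five from -2.9 kcal/mol to -1.4 kcal/mol; here it lies inside that range.

For a further reaction of the class: its electronic barrier less 2.2 kcal/mol, margin 0.8 kcal/mol: enough in at least four of five counted reactions.

For this reaction the median correction gives 36.4 kcal/mol, the computed barrier 36.8 kcal/mol: a gap of 0.4 kcal/mol, inside the margin.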